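The ring of atoms in which the bonds change comes from two molecules, and the reaction as drawn names them: `FC(F)(F)/[CH:3]=[CH:7]/[CH:9]=[CH2:2].N#C[C:1]#[CH:4]>>N#C[C:1]1=[CH:4][C@@H:3](C(F)(F)F)[CH:7]=[CH:9][CH2:2]1`. The step drawn here, read from left to right, is a Diels-Alder reaction with an alkyne as the dienophile.

Which atoms make up that ring? At the saddle point the reacting atoms form a ring of six atoms: C2, C9, C7 and C3 from the chain of `[CH2:2]=[CH:9]/[CH:7]=[CH:3]/C(F)(F)F`, and C4 and C1 from `[CH:4]#[C:1]C#N`. The trifluoromethyl group stands on C3 and the cyano group on C1.

What must change inside the ring to reach the product? Two bonds form, C2-C1 and C3-C4. C9-C7 rises to a double bond, while C2-C9 and C7-C3 each drop to a single bond. C1-C4 is drawn triple on the left and double on the right.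

Where was the geometry found? The saddle point and the minima on both sides were optimised at B3LYP-D3(BJ)/def2-SVP, and each further level in this text is a single point on those geometries.

How high is the barrier at the geometry's own level, and how much energy lies between the two sides? The setting, unless another is named: electronic energy, B3LYP-D3(BJ)/def2-SVP, the gas phase, with a barrier measured from the separated molecules. The calculation assigns the step a barrier that comes to 13.9 kcal/mol above the separated molecules, in electronic energy at B3LYP-D3(BJ)/def2-SVP in the gas phase. Between its two sides stands a -67.3 kcal/mol reaction energy between the separate, relaxed molecules of the two sides, in electronic energy at B3LYP-D3(BJ)/def2-SVP in the gas phase.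

What becomes of these two numbers on the same structures when the basis set alone is changed? The step now carries a barrier that comes to 17.3 kcal/mol above the separated molecules, in electronic energy at B3LYP-D3(BJ)/def2-TZVP//B3LYP-D3(BJ)/def2-SVP in the gas phase. On the same geometries, its two sides are separated by a -59.9 kcal/mol reaction energy between the separate, relaxed molecules of the two sides, in electronic energy at B3LYP-D3(BJ)/def2-TZVP//B3LYP-D3(BJ)/def2-SVP in the gas phase. In electronic energy in the gas phase, the change from B3LYP-D3(BJ)/def2-SVP to B3LYP-D3(BJ)/def2-TZVP//B3LYP-D3(BJ)/def2-SVP raises the barrier, counted from the separated molecules, by 3.4 kcal/mol.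

The next level has another functional and another basis set as well. How high is the barrier there? On those geometries the step carries a barrier that comes to 18.4 kcal/mol above the separated molecules, in electronic energy at M06-2X/6-311+G(d,p)//B3LYP-D3(BJ)/def2-SVP in the gas phase. Its two sides are separated by a -66.0 kcal/mol reaction energy between the separate, relaxed molecules of the two sides, in electronic energy at M06-2X/6-311+G(d,p)//B3LYP-D3(BJ)/def2-SVP in the gas phase. In electronic energy in the gas phase, the change from B3LYP-D3(BJ)/def2-SVP to M06-2X/6-311+G(d,p)//B3LYP-D3(BJ)/def2-SVP raises the barrier, counted from the separated molecules, by 4.5 kcal/mol.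

One level remains, with the basis set of the geometry's own level and another functional. What does the step carry there? The calculation arrives at a barrier that comes to 18.0 kcal/mol above the separated molecules, in electronic energy at ωB97X-D/def2-SVP//B3LYP-D3(BJ)/def2-SVP in the gas phase. On the same geometries, the two sides are separated by a -74.6 kcal/mol reaction energy between the separate, relaxed molecules of the two sides, in electronic energy at ωB97X-D/def2-SVP//B3LYP-D3(BJ)/def2-SVP in the gas phase. In electronic energy in the gas phase, the change from B3LYP-D3(BJ)/def2-SVP to ωB97X-D/def2-SVP//B3LYP-D3(BJ)/def2-SVP raises the barrier, counted from the separated molecules, by 4.1 kcal/mol.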